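`[CH:6]#[N+:3][S-:9].CC[C:5](C(C)(C)C)=[O:7]`

Look first at what sits on the reacting atoms: on the ketone, the carbonyl carbon C5 carries an ethyl group and a tert-butyl group, and O7 is bonded to C5 alone; on the nitrile sulfide, the carbon end C6 carries one hydrogen, and the sulfur end S9 is bonded to N3 alone. Drawn out, the step is `[CH:6]#[N+:3][S-:9].CC[C:5](C(C)(C)C)=[O:7]>>CC[C@:5]1(C(C)(C)C)[S:9][N:3]=[CH:6][O:7]1`. The step drawn here, read from left to right, is a 1,3-dipolar cycloaddition of a nitrile sulfide to a carbonyl group. The nitrile sulfide is a chain of three heavy atoms, C6, N3 and S9. A triple bond joins C6 to N3, a single bond joins N3 to S9, and the drawing puts a formal plus charge on N3 and a formal minus charge on S9. In the ketone, O7-C5 is the one double bond. The ethyl group joins C5 through a methylene carbon, and the tert-butyl group joins it through a quaternary carbon that bears three methyl groups. Both groups come through the step unchanged. Two bonds form: C6-O7, between the carbon end and the ketone oxygen, and S9-C5, between the sulfur end and the carbonyl carbon. Two other bonds change as drawn: C6-N3 drops to a double bond, and O7-C5 drops to a single bond. The product is a neutral five-membered ring of C5, O7, C6, N3 and S9. C5 now bears four different groups, the ethyl group, the tert-butyl group, O7 and S9, and it is drawn with a set configuration. C6 bears its hydrogen, O7 and N3. Both barriers are electronic energies in the gas phase, counted from the separated molecules, on geometries from B3LYP-D3(BJ)/def2-SVP. The barrier of this step: 8.2 kcal/mol at M06-2X/def2-TZVP; 6.5 kcal/mol at ωB97M-V/def2-TZVP; the move, -1.7 kcal/mol. That move has a median of -1.9 kcal/mol in its class (42 steps computed alike) and runs from -2.5 kcal/mol to -1.4 kcal/mol in eight of ten: this step lies inside that span. What to allow for on a next step of this class computed alike: 0.6 kcal/mol around the barrier at M06-2X/def2-TZVP with the class's median added, as in eight of ten or more of these steps. For this step the sum is 6.3 kcal/mol and the barrier at ωB97M-V/def2-TZVP 6.5 kcal/mol: 0.2 kcal/mol apart, within the allowance; without the median added the miss is 1.7 kcal/mol; this step is itself among the 42 steps counted.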